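What sits on the reacting atoms here? Read it off the drawing: `CC(C)(C)O[C:7](/[CH:8]=[CH:5]\[CH:6]=[CH2:4])=[CH2:9]>>CC(C)(C)O[C:7]1=[CH:8][CH:5]=[CH:6][CH2:4][CH2:9]1`. The one substituent on the chain is a tert-butoxy group, three methyl groups on a carbon that is bonded to an oxygen, and that oxygen is bonded to C7. And where is C7? Right next to C9, one of the two chain ends. Every other reacting carbon bears hydrogen alone: C9 and C4 are methylene ends, and C8, C5 and C6 carry one hydrogen each. The step drawn here, read from left to right, is a 6 pi electrocyclic ring closure.

Now walk along the chain with me, starting at C9. You have a double bond from C9 to C7, a single bond from C7 to C8, a double bond from C8 to C5, a single bond from C5 to C6, and a double bond from C6 to C4. That makes six carbons and three double bonds in an open chain. Look at the middle double bond: it is drawn cis, with C7 and C6 on the same side of C8-C5. On the other side of the arrow you have a ring of six carbons, running C7, C8, C5, C6, C4, C9 and back to C7, with two double bonds in it.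

Which bonds must change to get there? One bond forms, and you can see where: C4-C9 is the new bond, joining the two methylene ends, so the ring closes. No bond breaks. What happens to the three double bonds of the chain? C7-C9 drops to a single bond, C5-C8 drops to a single bond, and C4-C6 drops to a single bond. And the two single bonds between them? C7-C8 rises to a double bond, and C5-C6 rises to a double bond.

What becomes of the substituent? The tert-butoxy group stays on C7, its oxygen bonded to that carbon on both sides of the arrow, and C7 is now a ring carbon carrying the double bond to C8. Its neighbour C9 is a ring methylene, bonded to C4, the other ring methylene.

Energies are electronic, at B3LYP-D3(BJ)/def2-SVP in the gas phase, counted from the minimum at the reactant end of the path; how far a bond has come means the share made of its change in Wiberg bond order between the path's two ends. 20.1 kcal/mol up to the saddle point, -24.9 kcal/mol from end to end of the path. At the saddle point C4-C9 measures 2.26 Å (bond order 0.43). The 174 steps of its class, computed alike, have a median of 40% for how far the forming bond has come at the saddle point, and eight of ten lie between 37% and 41%; here it is 41%: this step lies at the upper edge of that span, within a point of its end. Of these steps the half with a reaction energy of -22.7 kcal/mol or under has its saddle points at a median of 41%, the other half at 39%: 2 points apart, the more downhill half the further along, but step by step the tie is weak (a correlation of -0.45 between reaction energy and progress; short of -0.50): in this class the two halves do not part clearly; this step is of the more downhill half. Three classes computed alike, in the order of their median reaction energies, each with that median and with the median of how far the bonds have come at its saddle points: a 1,3-dipolar cycloaddition of a nitrile oxide to an alkene, 1,461 steps: -34.6 kcal/mol, 26%; this step's class, 174 steps: -22.7 kcal/mol, 40%; a [2+2] cycloreversion of a beta-lactone to a ketene and a carbonyl compound, 143 steps: +25.4 kcal/mol, 62%. A next step of this step's class has 3 points to allow for around the class's median: eight of ten or more of its steps keep within that. At the more reliable ωB97M-V/def2-TZVP the median reaction energy for the 1,3-dipolar cycloaddition of a nitrile oxide to an alkene would be about -45 kcal/mol in place of -34.6 kcal/mol.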